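Handed `CC(=O)[CH:9]=[N+:5]=[N-:2].C[C:7]#[C:4]C(F)F>>CC(=O)[C@H:9]1[N:5]=[N:2][C:4](C(F)F)=[C:7]1C`, the forecaster thought of the diazo unit as the dipole, which would add across the triple bond through its carbon end C9 and its terminal nitrogen N2. As drawn, from left to right, this step is a 1,3-dipolar cycloaddition of a diazo compound to an alkyne. Partner A is `CC(=O)[CH:9]=[N+:5]=[N-:2]`, which bears N2, N5 and C9, and partner B is `C[C:7]#[C:4]C(F)F`, which bears C4 and C7. In partner A, C9 bears a hydrogen and the acetyl group, N5 carries the formal positive charge and N2 the formal negative charge. In partner B, C7 bears the methyl group and C4 the difluoromethyl group. Two bonds form, C9-C7 and N2-C4, and a five-membered ring closes through C9, N5, N2, C4 and C7. The triple bond C7-C4 becomes a double bond, and C9-N5 drops to a single bond.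

The forecaster reasoned that the acetyl group on C9 would withdraw electron density from the dipole and lower its donor ability. It reasoned that the difluoromethyl group on C4 would withdraw from the alkyne. The forecaster judged both partners electron-poor and the alkyne internal, so the barrier should stand somewhat above that of the simplest diazo-alkyne case. The forecaster argued that the carbon end of the dipole would be the better donor and that the nitrogen end would be sluggish. C9-C7 should therefore be the shorter of the two forming bonds at the transition state, and N2-C4 should trail it. The forecaster expected a strongly downhill step, with two new sigma bonds repaying the lost second pi bond of the alkyne. The transition state should then come early, with both forming bonds still long.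

The calculation locates a saddle point with a single imaginary frequency of 444i cm-1, and the path has a single stage. In this structure the reacting atoms form a ring of five atoms, and the carbonyl group on C9 is s-trans, with its oxygen on the side of its bond to C9 away from the double bond C9-N5. The optimised structure has a C9-C7 distance of 2.25 Å at the transition state. The forecast of 2.22 Å for C9-C7 is 0.03 Å shorter than the calculated value and counts as a hit. Across the ring stands an N2-C4 distance of 2.20 Å. The forecast of 2.48 Å for N2-C4 is 0.28 Å longer than the calculated value. For comparison, the closed ring has a C9-C7 distance of 1.50 Å at the product end of the path and an N2-C4 distance of 1.42 Å.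

The charges are IAO charges and the bond orders are of Wiberg's kind, in the IAO basis, at B3LYP-D3(BJ)/def2-SVP. On that scale the two forming bonds appear as C9-C7 with a bond order of 0.30 at the transition state and N2-C4 with a bond order of 0.30. The other bonds of the ring show C9-N5 with a bond order of 1.26, C7-C4 with a bond order of 2.43 and N5-N2 with a bond order of 2.28. C9-C7 stands at 30% of its change in bond order, and N2-C4 stands at 27% of its change in bond order. On average the two forming bonds stand at 28% of their change in bond order. The blind forecast that the transition state would be early holds: this is an early transition state.

Charge has also moved between the two molecules at this point: partner A has given up 0.07 e of charge at the transition state, and partner B has taken up 0.07 e of charge at the transition state. Two orbital pairings are open across the partners. The gap from the HOMO of partner B to the LUMO of partner A at B3LYP-D3(BJ)/def2-SVP, 5.6 eV, is smaller than the gap from the HOMO of partner A to the LUMO of partner B at B3LYP-D3(BJ)/def2-SVP, 7.1 eV.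

What remains is the energy of the step. The setting, unless another is named: electronic energy with zero-point energy, PBE0-D3(BJ)/def2-TZVP//B3LYP-D3(BJ)/def2-SVP, the gas phase, with a barrier measured from the complex of the two partners. The step as a whole comes with a -42.8 kcal/mol reaction energy at PBE0-D3(BJ)/def2-TZVP//B3LYP-D3(BJ)/def2-SVP in the gas phase, in electronic energy with zero-point energy, between the minima at the two ends of the path. The climb to the saddle point comes out as a 21.7 kcal/mol barrier at PBE0-D3(BJ)/def2-TZVP//B3LYP-D3(BJ)/def2-SVP in the gas phase, in electronic energy with zero-point energy, above the complex of the two partners. The blind forecast of 22.5 kcal/mol for the barrier in electronic energy with zero-point energy above the complex of the two partners at PBE0-D3(BJ)/def2-TZVP//B3LYP-D3(BJ)/def2-SVP in the gas phase lies 0.8 kcal/mol over the calculated value and counts as a hit.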